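In the reaction as drawn, `FC(F)(F)[C:9]#[N+:6][O-:3].CC[C:7](C)=[CH2:4]>>CC[C@@:7]1(C)[O:3][N:6]=[C:9](C(F)(F)F)[CH2:4]1`, a trifluoromethyl group sits on C9, and a methyl and an ethyl group sit on C7. The step drawn here, read from left to right, is a 1,3-dipolar cycloaddition of a nitrile oxide to an alkene. The nitrile oxide `[O-:3][N+:6]#[C:9]C(F)(F)F` presents a chain of three atoms: C9 is triple-bonded to N6, which bears a formal positive charge, and N6 is singly bonded to O3, which bears a formal negative charge. The alkene `[CH2:4]=[C:7](C)CC` has its double bond between C4 and C7; C4 is a methylene end carrying two hydrogens, and C7 carries no hydrogen. Two bonds form: C9-C4 joins the carbon of the nitrile oxide to the methylene end, and O3-C7 joins its oxygen to the other alkene carbon. C4-C7 drops to a single bond. In the product `CC[C@:7]1(C)[CH2:4][C:9](C(F)(F)F)=[N:6][O:3]1`, C9-N6 is drawn as a double bond, the drawing has no formal charges, and the five-membered ring runs O3, N6, C9, C4, C7. C7 is a stereocentre there, drawn as one configuration. Nothing was optimised in a solvent model: the gas-phase geometries are kept, and the energy in such a model is computed on them as they are; barriers are heights above the separated molecules; every barrier here is an electronic energy at B3LYP-D3(BJ)/def2-SVP. For this step a barrier of 5.2 kcal/mol in the gas phase stands beside one of 5.9 kcal/mol in a conductor-like polarizable continuum model of acetonitrile; that makes a shift of +0.7 kcal/mol. Across the 1,540 steps counted in this class, the shifts centre on a median of +1.6 kcal/mol, with eight of ten inside +0.8 kcal/mol to +3.0 kcal/mol; this step, itself counted, lies below that span. Turning to a further step of this class, the barrier in the conductor-like model of acetonitrile is estimated as the one in the gas phase plus 1.6 kcal/mol, in most cases within 1.4 kcal/mol, the span's greatest distance from the median; the margin is as wide as the shift scatters in the class and says nothing of a model's accuracy; more than half of the median shift is margin here (1.4 kcal/mol of 1.6 kcal/mol): the direction carries to a further step, the size much less so. For the step at hand, 5.2 kcal/mol plus 1.6 kcal/mol gives 6.8 kcal/mol, and the calculation in the conductor-like model of acetonitrile has 5.9 kcal/mol, and that leaves 0.9 kcal/mol, inside the margin; the barrier in the gas phase, left as it is, lies 0.7 kcal/mol from the value computed in the conductor-like model of acetonitrile: nearer than the rule's estimate; the margin goes by the span's longer side, so a step past the end that lies nearer the median may still be inside it.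

How often such an estimate holds was counted on some computed cases of the class; for further cases it may hold less often.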